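`C=[C:3]([OH:7])/[CH:5]=[C:4](\N)O`

Two bonds carry this step: C4-O7 forms and C3-O7 breaks. In plain words, the hydroxyl group on C3 leaves that carbon and ends up on C4, with C5 as the carbon between them. The starting material is `C=[C:3]([OH:7])/[CH:5]=[C:4](\N)O`, a chain in which C3 bears the hydroxyl oxygen O7 and C4 already bears an amino group and a hydroxyl group of its own. The product is `C=[C:3]=[CH:5][C:4](N)(O)[OH:7]`, where C4 holds the amino group and two hydroxyl groups, and C3 is left as the middle carbon of an allene.

The carbon skeleton has to adjust as the oxygen moves. C4-C5 drops to a single bond, and C3-C5 rises to a double bond. The atoms that take part are C3, C5, C4 and O7, and at the saddle point the reacting atoms form a ring of four atoms.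

The saddle point and the minima on both sides were optimised at B3LYP-D3(BJ)/def2-SVP; every other level is a single point on those geometries. For a chemist who wants to quote a barrier for this hydroxyl shift, some questions are open. How high is the barrier at the level of the geometries? What do the other levels give for it? What does the dispersion term contribute, and what does the change of level do?

A word on conventions comes before any energy: what follows is electronic energy at B3LYP-D3(BJ)/def2-SVP in the gas phase wherever nothing else is named, with each barrier counted from the minimum at the reactant end of the path.

For the climb from the starting chain to the four-membered saddle point, the barrier in electronic energy above the minimum at the reactant end of the path in the gas phase, always with the saddle point and the minima on both sides as optimised at B3LYP-D3(BJ)/def2-SVP, comes to 69.0 kcal/mol at B3LYP-D3(BJ)/def2-SVP, 69.2 kcal/mol at B3LYP/def2-SVP and 67.2 kcal/mol at ωB97M-V/def2-TZVP.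

The reaction energies get a paragraph of their own. The level of the geometries yields a reaction energy in electronic energy between the minima at the two ends of the path at B3LYP-D3(BJ)/def2-SVP in the gas phase that comes to 24.0 kcal/mol. Next stands a reaction energy in electronic energy between the minima at the two ends of the path at B3LYP/def2-SVP//B3LYP-D3(BJ)/def2-SVP in the gas phase that comes to 23.6 kcal/mol. The third level returns a reaction energy in electronic energy between the minima at the two ends of the path at ωB97M-V/def2-TZVP//B3LYP-D3(BJ)/def2-SVP in the gas phase that comes to 18.9 kcal/mol.

Now the shifts of the barrier against the level of the geometries, in the same order. On the dispersion correction, at B3LYP-D3(BJ)/def2-SVP, in electronic energy, the D3(BJ) dispersion term moves the barrier, counted from the minimum at the reactant end of the path, by 0.2 kcal/mol, which counts as about the same. As for the third level, in electronic energy in the gas phase, the change from B3LYP-D3(BJ)/def2-SVP to ωB97M-V/def2-TZVP//B3LYP-D3(BJ)/def2-SVP lowers the barrier, counted from the minimum at the reactant end of the path, by 1.8 kcal/mol.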